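`C[S@:3](=O)[O:9][CH2:8][C:5](c1cccc([N+](=O)[O-])c1)=[CH2:1]>>C[S:3](=O)([CH2:1][C:5](c1cccc([N+](=O)[O-])c1)=[CH2:8])=[O:9]`

`C[Si](C)(C)[C:5](=[CH2:1])[CH2:8][O:9][S@@:3](C)=O>>C[Si](C)(C)[C:5]([CH2:1][S:3](C)(=O)=[O:9])=[CH2:8]`

As drawn, from left to right, either reaction is a [2,3] rearrangement of an allyl sulfinate to an allyl sulfone.

Both reactions share the same working core, and the labels mean the same in each. A methyl group and an oxo oxygen sit on the sulfur S3, and S3 is tied through O9 to the methylene carbon C8. C8 is joined to C5, and C5 carries a double bond to the terminal methylene carbon C1. Across the arrow, C1-S3 forms and C8-O9 breaks, in the same step. C1-C5 drops to a single bond, C5-C8 rises to a double bond, and O9-S3 rises to a double bond. At the transition state the reacting atoms C1, C5, C8, O9 and S3 form a ring of five atoms.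

The one group that changes is the group on C5. In the 3-nitrophenyl member, C5 carries a benzene ring through one of its ring carbons, with a nitro group at the meta position of that ring. In the trimethylsilyl member, C5 carries a silicon atom with three methyl groups on it. Each group therefore sits on an atom inside the reacting ring, and C5 has the same three neighbours on both sides of the arrow. C1, which gains S3, and C8, which loses O9, stand next to it. Each product is an allyl sulfone: S3 now bears the methyl group, two oxygens and C1, and C8 is the terminal methylene of the new double bond.

The barriers are given in electronic energy, in the gas phase; the two barriers have the same kind of zero: the reactant at its lowest located minimum; which barrier is the lower is said only for gaps over 1.0 kcal/mol; both levels use one set of geometries, optimised at B3LYP-D3(BJ)/def2-SVP.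

For the 3-nitrophenyl member the barrier at B3LYP-D3(BJ)/def2-SVP is 36.5 kcal/mol, for the trimethylsilyl member it is 33.7 kcal/mol: the trimethylsilyl member has the lower barrier, by 2.8 kcal/mol.

At B3LYP-D3(BJ)/def2-TZVP one finds a barrier of 29.2 kcal/mol for the 3-nitrophenyl member and of 27.0 kcal/mol for the trimethylsilyl member; the trimethylsilyl member's is the lower by 2.2 kcal/mol.

The change from B3LYP-D3(BJ)/def2-SVP to B3LYP-D3(BJ)/def2-TZVP moves the 3-nitrophenyl member's barrier by -7.3 kcal/mol and the trimethylsilyl member's by -6.7 kcal/mol; the gap between the two, counted as the trimethylsilyl member's barrier less the 3-nitrophenyl member's, changes from -2.8 kcal/mol to -2.2 kcal/mol, by 0.6 kcal/mol.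

Across 69 counted pairs of 54 reactions in this class, the sizes of the moves have these medians: 6.5 kcal/mol for a barrier, 0.7 kcal/mol for a gap; for eight of ten gaps the move is 1.1 kcal/mol or less; the order that is called at B3LYP-D3(BJ)/def2-SVP, in 43 pairs, stands at B3LYP-D3(BJ)/def2-TZVP in 33, is turned round in none and is too close to call in 10; this pair is among those counted.

For a further pair of this class, take the gap at B3LYP-D3(BJ)/def2-SVP as the estimate of the gap at B3LYP-D3(BJ)/def2-TZVP, usually to within 1.1 kcal/mol; the barriers themselves move at least twice as far: 6.5 kcal/mol in the median against 0.7 kcal/mol; what is counted is what the change of level does to a pair's gap, not the error of either level.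

This pair's gap moves by 0.6 kcal/mol, within the allowance of 1.1 kcal/mol; the order of the two holds, with the trimethylsilyl member the lower at B3LYP-D3(BJ)/def2-SVP as at B3LYP-D3(BJ)/def2-TZVP.

How often such an estimate holds was counted on some computed cases of the class; for further cases it may hold less often.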